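Question: in the step `C/[C:5]([CH3:2])=[CH:3]/[CH:1]=[N:8]/CC#N>>C[C:5](=[CH2:2])/[CH:3]=[CH:1]\[NH:8]CC#N`, which bonds are made and broken, and what stands at the reacting atoms?

H2-N8 forms and H2-C2 breaks. As drawn, from left to right, this step is a [1,5] sigmatropic shift of hydrogen from a methyl group, cis to the imine carbon and facing the lone pair of nitrogen, to the nitrogen of a 1-azadiene, giving a dienamine. The reactant `CC(C)=C/C=N/CC#N` is the azadiene: C1-N8 is its imine double bond, C5-C3 is its carbon-carbon double bond, and C2 is one of the two methyl groups on C5. The product `[CH2:2]=[C:5](C)/[CH:3]=[CH:1]\[NH:8]CC#N` is the dienamine, with C2 as its methylene end and the former H2 on N8. N8 carries a cyanomethyl group, and C5 carries a second, unlabelled methyl group. C2-C5 rises to a double bond and C5-C3 drops to a single bond. C3-C1 rises to a double bond and C1-N8 drops to a single bond. As drawn, C3 and the cyanomethyl carbon stand trans across C1-N8 in the reactant, and C5 and N8 stand cis across C3-C1 in the product.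

Throughout this class one molecule becomes another; a single level serves throughout, B3LYP-D3(BJ)/def2-SVP in the gas phase, for geometries and harmonic frequencies too; each reaction energy is the difference between the reactant and the product, each at its lowest located minimum: what the product side has, less what the reactant side has. In electronic energy the reaction energy is 4.4 kcal/mol, with zero-point energy 5.3 kcal/mol: this step's correction comes to +0.9 kcal/mol. The correction is a change in zero-point energy, the energy that every vibration keeps even at absolute zero: as many molecules leave as entered, and what changes is how stiff the vibrations are. For the 14,077 computed steps of whatever class in which one molecule becomes another, the largest with 26 non-hydrogen atoms, around a median of 0.0 kcal/mol, four in five of the corrections lie from -0.9 kcal/mol to +1.8 kcal/mol; a step of an unknown class can go by its electronic reaction energy alone, give or take 1.8 kcal/mol. Among 71 counted steps of this class the median correction is +0.9 kcal/mol; +0.8 kcal/mol to +1.2 kcal/mol holds four in five; this step lies inside that range. To estimate the reaction energy with zero-point energy of a further step of this class, add 0.9 kcal/mol to its electronic reaction energy and allow 0.3 kcal/mol, as far as that range reaches from the median; the two margins come from how far the corrections scatter; the error of the level itself is in neither. Here the rule by the count of molecules leaves 4.4 kcal/mol as it stands, and the calculation gives 5.3 kcal/mol: a gap of 0.9 kcal/mol, inside that rule's margin of 1.8 kcal/mol. With the class's median, 4.4 kcal/mol plus 0.9 kcal/mol, the estimate for this step, 5.3 kcal/mol, meets the computed value to the tenth; the nearer estimate is the class's.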